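`O=CC[C@:9]1([Cl:7])[N:5]=[N:3]1`

Which bonds have to break, and which have to change, between C9, N3 and N5 in `O=CC[C@:9]1([Cl:7])[N:5]=[N:3]1>>O=CC[C:9][Cl:7].[N:5]#[N:3]`?

C9-N5 and C9-N3 are the two bonds that have to break, and no bond between atoms previously unconnected has to be made.

The step drawn here, read from left to right, is a loss of dinitrogen from a diazirine to a carbene.

Let us take the molecules in turn. The reactant, `O=CC[C@:9]1([Cl:7])[N:5]=[N:3]1`, holds one ring, and that ring has three members: C9, N5 and N3. Within the ring, N5 and N3 are joined by a double bond, and each of them is tied to C9 by a single bond. Neither nitrogen carries any further substituent. C9 carries four single bonds: the two to the nitrogens, one to Cl7, and one to a methylene carbon outside the ring. That methylene carbon is joined in turn to an aldehyde group, and none of the bonds of this chain stands among those that have to change. No atom of the reactant bears a formal charge.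

Now read the arrow from left to right. C9-N5 breaks and C9-N3 breaks in the same step, the ring is lost, and one molecule gives two. The first of these is `[N:5]#[N:3]`, in which N5 and N3 are joined by a triple bond and have no other partner. The second is `O=CC[C:9][Cl:7]`, in which C9 bears two bonds, one to Cl7 and one to the methylene carbon, and no formal charge. C9-Cl7 is drawn as a single bond on both sides of the arrow.

Both barriers count from the reactant at its lowest located minimum, at B3LYP-D3(BJ)/def2-SVP in the gas phase, with geometries and harmonic frequencies of that level; in this class one molecule passes through the saddle point. Zero-point energy is what a molecule's vibrations keep at absolute zero; a barrier takes in its change from starting point to saddle point. The barrier goes from 32.9 kcal/mol in electronic energy to 30.7 kcal/mol with zero-point energy: by -2.2 kcal/mol. 53 reactions of the class are counted: their median correction is -2.0 kcal/mol, and four of five run from -2.4 kcal/mol to -1.7 kcal/mol. Among these reactions a correction of -2.0 kcal/mol brought the electronic barrier to the one with zero-point energy, within a margin of 0.4 kcal/mol, in at least four cases in five. For this reaction the median correction gives 30.9 kcal/mol, the computed barrier 30.7 kcal/mol: a gap of 0.2 kcal/mol, inside the margin.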